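Two new bonds have to be made in `CC(=O)[C:3]#[N+:2][O-:6].C[C:4](c1ncco1)=[S:9]>>CC(=O)[C:3]1=[N:2][O:6][C@:4](C)(c2ncco2)[S:9]1`, and nothing is broken outright: C3-S9 forms at one end of the nitrile oxide and O6-C4 at its other end; C3-N2 drops to a double bond and S9-C4 drops to a single bond. The molecule that holds C3 is a nitrile oxide, in which C3 is triply bonded to N2, N2 carries a formal positive charge, and O6, bound to N2, carries a formal negative charge. An acetyl group stands on C3, attached through its carbonyl carbon. The other molecule is a thioketone, in which C4 is double-bonded to S9. C4 carries a methyl group and an oxazole ring, a five-membered ring with one oxygen and one nitrogen, attached through the ring carbon that lies between those two atoms. The product holds a new ring of five atoms, C3, N2, O6, C4 and S9, in which C3 now bears S9 and C4 bears both O6 and S9; C4 is a stereocentre, drawn with one configuration. The numbers of 34 reactions of our own computing, each, as drawn, a 1,3-dipolar cycloaddition of a nitrile oxide to a thiocarbonyl group, stand together on a card (a summary in numbers, counted over reactions of one class) of this reaction's class; without exception they pair a nitrile oxide with a thioaldehyde whose thioformyl group stands on a saturated carbon or an aromatic ring, or a thioketone; each holds 11 to 21 non-hydrogen atoms in all. Measured from the separated molecules, every barrier here is an electronic energy at ωB97M-V/def2-TZVP//B3LYP-D3(BJ)/def2-SVP in the gas phase. The barriers on the card centre on a median of 3.5 kcal/mol and, for eight of ten, stay between 1.7 kcal/mol and 5.5 kcal/mol. On its own members, one left out at a time, the card's estimate errs by 1.2 kcal/mol on the mean and stays within two kcal/mol for 79% of them. Without this reaction in the count the card's median, its estimate, is 3.5 kcal/mol. For this reaction the calculation gives a barrier of 4.4 kcal/mol. Among the card's barriers this one lies inside the span that holds eight of ten. By 0.9 kcal/mol the estimate is too low: a miss smaller than the card's mean error, 1.2 kcal/mol. At the saddle point, C3-S9 measures 2.35 Å to 2.49 Å in eight of ten of the card's reactions, 2.43 Å by the card's estimate and 2.34 Å in the calculation; O6-C4 measures 2.34 Å to 2.57 Å in eight of ten of the card's reactions, 2.47 Å by the card's estimate and 2.53 Å in the calculation.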